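`C[N+:8](=[CH2:1])[CH2-:5].COC(=O)C[C:9]#[CH:6]`

What does a methyl group in place of a hydrogen on C1 do to the barrier and the transition state of this cycloaddition?

In the hydrogen member, drawn as `C[N+:8](=[CH2:1])[CH2-:5].COC(=O)C[C:9]#[CH:6]>>COC(=O)C[C:9]1=[CH:6][CH2:1][N:8](C)[CH2:5]1`, C1 is a methylene end of the azomethine ylide. It carries two hydrogens, C5 is the other methylene end, and N8 between them bears a methyl group. The methyl member starts from `C/[N+:8]([CH2-:5])=[CH:1]\C`, where C1 carries one hydrogen and one methyl group. The alkyne is the same in both: C6 bears a hydrogen, and C9 bears the chain with the ester group. C1-C6 and C5-C9 form, and a five-membered ring closes. The varied group sits on C1, an atom that gains a bond.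

The forecaster reasoned that the methyl would donate electron density into the ylide and lift its filled frontier orbital. The gap to the empty orbital of the alkyne should then narrow, and the barrier should fall with it. Any cost at the forming C1-C6 bond should be small with only a hydrogen on C6. The forecaster concluded that the methyl member would have the lower barrier, and it judged how wide the gap would be.

Energies are given in electronic energy at ωB97M-V/def2-TZVP//B3LYP-D3(BJ)/def2-SVP in the gas phase and a barrier is counted from the separated molecules, unless something else is named. On the direction of the effect, the blind forecast that the methyl member would have the lower barrier holds: the barrier in electronic energy above the separated molecules at ωB97M-V/def2-TZVP//B3LYP-D3(BJ)/def2-SVP in the gas phase for the methyl member, -4.3 kcal/mol, is lower than that for the hydrogen member, -2.4 kcal/mol. The blind forecast of 1.2 kcal/mol for the gap by which the methyl member would lie below the other, both barriers taken in electronic energy above the separated molecules at ωB97M-V/def2-TZVP//B3LYP-D3(BJ)/def2-SVP in the gas phase, came out 0.7 kcal/mol too small, which counts as a hit. Going from hydrogen to methyl on C1, the barrier in electronic energy above the separated molecules at ωB97M-V/def2-TZVP//B3LYP-D3(BJ)/def2-SVP in the gas phase of the methyl member lies 1.9 kcal/mol below that of the hydrogen member.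

Next come the transition states, and bond orders are Wiberg bond orders in the IAO basis, at B3LYP-D3(BJ)/def2-SVP. The methyl sits on C1, and the bond forming at that atom is C1-C6. The bond at the other end of the ylide, C5-C9, is then the second to look at. For these two distances, C1-C6 at the transition state of the hydrogen member, 2.51 Å, and C5-C9, 2.53 Å, are about the same, and C1-C6 at the transition state of the methyl member, 2.50 Å, is shorter than C5-C9, 2.56 Å. Across the pair, the two members are about the same in the C1-C6 distance, the C5-C9 distance, the mean share of their change in bond order that the two forming bonds have made and the synchronicity, all at the transition state. Within each member, at the transition state of the hydrogen member, C1-C6 and C5-C9 are about equally far along, and C1-C6 and C5-C9 are about equally far along at the transition state of the methyl member. Along the path, the transition state is early in both members.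

The step ends in the ring, and the reaction energy in electronic energy between the separate, relaxed molecules of the two sides at ωB97M-V/def2-TZVP//B3LYP-D3(BJ)/def2-SVP in the gas phase for the methyl member, -93.7 kcal/mol, is lower than that for the hydrogen member, -89.0 kcal/mol. The barrier in electronic energy above the separated molecules at B3LYP-D3(BJ)/def2-SVP in the gas phase for the methyl member, -7.0 kcal/mol, is lower than that for the hydrogen member, -5.6 kcal/mol.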